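Question: for the addition of `C[N-][N+]#CC(F)(F)F` to `C/C=C/C=O`, say which bonds change, where on the path the transition state lies, and how high the barrier is.

Start with what the drawn structures show. In the labelled form `C[N-:1][N+:7]#[C:6]C(F)(F)F`, N1 bears a methyl group and a formal negative charge, N7 in the middle bears a formal positive charge, and C6 carries the trifluoromethyl group. In `C/[CH:5]=[CH:3]/C=O`, C5 carries a methyl group and C3 carries the aldehyde group; the two are joined by a double bond. The product `C[N:1]1[N:7]=[C:6](C(F)(F)F)[C@@H:3](C=O)[C@@H:5]1C` is a ring of five atoms, in which N1 is bonded to C5 and C6 is bonded to C3. Two bonds therefore form: C6-C3 forms and N1-C5 forms. Within the partners, C6-N7 drops to a double bond and C3-C5 drops to a single bond. The methyl group on N1, the trifluoromethyl group on C6, the aldehyde group on C3 and the methyl group on C5 all stay where they were. At the transition state the reacting atoms form a ring of five atoms, with the aldehyde carbonyl group s-cis to the reacting C3-C5 double bond.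

Three things are open. How are the bond changes spread over the path? Where does the transition state lie? How high is the barrier?

Two conventions are needed. On the electronic side, bond orders are Wiberg bond orders in the IAO basis. As for energies, what follows is electronic energy at B3LYP-D3(BJ)/def2-SVP in the gas phase wherever nothing else is named, with each barrier counted from the complex of the two partners.

On the spread of the changes, along the path the bonds change in one stage. The two distances to watch are those between the atoms that become bonded, so look at the gaps on the reactant side of the summit: at 26% of the stretch of the path in which the bonds change the electronic energy at B3LYP-D3(BJ)/def2-SVP in the gas phase is 6.5 kcal/mol above the complex of the two partners, with C6-C3 at 2.49 Å (bond order 0.14), N1-C5 at 2.37 Å (0.19).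

The next thing to locate is the summit itself. In the calculation, the transition state lies at 33% of the stretch of the path in which the bonds change. In terms of bond progress, judged by how far the bond changes have come, the transition state is early. The height of the summit on the path's own surface is a barrier in electronic energy above the complex of the two partners at B3LYP-D3(BJ)/def2-SVP in the gas phase that comes to 6.8 kcal/mol. A single-point energy on the same geometries yields a barrier in electronic energy above the complex of the two partners at ωB97M-V/def2-TZVP//B3LYP-D3(BJ)/def2-SVP in the gas phase that comes to 9.2 kcal/mol.

How do the two new bonds pass the midpoint of their change? For the carbon-carbon bond, C6-C3 reaches half of its change at 57% of the stretch of the path in which the bonds change. For the nitrogen-carbon bond, N1-C5 reaches half of its change at 52% of that stretch.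

What remains is the product end, where the ring atoms stand close to their places in the drawn product: at 99% of the stretch of the path in which the bonds change the electronic energy at B3LYP-D3(BJ)/def2-SVP in the gas phase is 40.1 kcal/mol below the complex of the two partners, with C6-C3 at 1.68 Å (bond order 0.90), N1-C5 at 1.55 Å (0.92).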